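How high is the barrier for this step, and how far does that number differ from level to level?

Take the ring of atoms in which the bonds change, and read it from the reaction as drawn: `CC[C:8]([CH:4]=[CH2:5])=[CH2:2].FC[CH:7]=[O:9]>>CC[C:8]1=[CH:4][CH2:5][C@@H:7](CF)[O:9][CH2:2]1`. At the saddle point the reacting atoms form a ring of six atoms: C2, C8, C4 and C5 of the diene, then C7 and O9 of the aldehyde. The transition state is endo. The ethyl group stands on C8, and the fluoromethyl group stands on C7.

Now go round that ring. C5-C7 forms, and C2-O9 forms. C4-C8 rises to a double bond. C5-C4 drops to a single bond, and so do C8-C2 and C7-O9. The step drawn here, read from left to right, is a hetero-Diels-Alder reaction of a diene with a heterodienophile.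

The saddle point and the minima on both sides were optimised at B3LYP-D3(BJ)/def2-SVP in the gas phase. How high is that saddle point, and what do other levels make of the same structures? What follows is electronic energy at B3LYP-D3(BJ)/def2-SVP in the gas phase, with each barrier counted from the separated molecules, wherever nothing else is named. On that footing the calculation finds a barrier of 16.1 kcal/mol above the separated molecules, in electronic energy at B3LYP-D3(BJ)/def2-SVP in the gas phase.

Every other level is a single point on those structures. Start with the one that shares the basis set and the first name of the method: it comes to a barrier of 23.7 kcal/mol above the separated molecules, in electronic energy at B3LYP/def2-SVP//B3LYP-D3(BJ)/def2-SVP in the gas phase. Another functional on that basis set brings a barrier of 14.5 kcal/mol above the separated molecules, in electronic energy at PBE0-D3(BJ)/def2-SVP//B3LYP-D3(BJ)/def2-SVP in the gas phase. One more functional remains, with two basis sets. On the same basis set it has a barrier of 19.8 kcal/mol above the separated molecules, in electronic energy at ωB97X-D/def2-SVP//B3LYP-D3(BJ)/def2-SVP in the gas phase. On the other basis set it has a barrier of 22.3 kcal/mol above the separated molecules, in electronic energy at ωB97X-D/6-311+G(d,p)//B3LYP-D3(BJ)/def2-SVP in the gas phase.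

What about the whole step, from reactants to product? The calculation arrives at a reaction energy that comes to -31.3 kcal/mol between the separate, relaxed molecules of the two sides, in electronic energy at B3LYP-D3(BJ)/def2-SVP in the gas phase. The next two single points bring a reaction energy that comes to -26.2 kcal/mol between the separate, relaxed molecules of the two sides, in electronic energy at B3LYP/def2-SVP//B3LYP-D3(BJ)/def2-SVP in the gas phase and a reaction energy that comes to -39.9 kcal/mol between the separate, relaxed molecules of the two sides, in electronic energy at PBE0-D3(BJ)/def2-SVP//B3LYP-D3(BJ)/def2-SVP in the gas phase. The remaining pair brings a reaction energy that comes to -36.6 kcal/mol between the separate, relaxed molecules of the two sides, in electronic energy at ωB97X-D/def2-SVP//B3LYP-D3(BJ)/def2-SVP in the gas phase and a reaction energy that comes to -30.4 kcal/mol between the separate, relaxed molecules of the two sides, in electronic energy at ωB97X-D/6-311+G(d,p)//B3LYP-D3(BJ)/def2-SVP in the gas phase.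

Now hold each barrier against the level of the geometry, in the same order. To begin with, in electronic energy in the gas phase, the change from B3LYP-D3(BJ)/def2-SVP to B3LYP/def2-SVP//B3LYP-D3(BJ)/def2-SVP raises the barrier, counted from the separated molecules, by 7.6 kcal/mol. For the second functional, in electronic energy in the gas phase, the change from B3LYP-D3(BJ)/def2-SVP to PBE0-D3(BJ)/def2-SVP//B3LYP-D3(BJ)/def2-SVP lowers the barrier, counted from the separated molecules, by 1.6 kcal/mol. Turning to the third, in electronic energy in the gas phase, the change from B3LYP-D3(BJ)/def2-SVP to ωB97X-D/def2-SVP//B3LYP-D3(BJ)/def2-SVP raises the barrier, counted from the separated molecules, by 3.7 kcal/mol. Finally, with the other basis set, in electronic energy in the gas phase, the change from B3LYP-D3(BJ)/def2-SVP to ωB97X-D/6-311+G(d,p)//B3LYP-D3(BJ)/def2-SVP raises the barrier, counted from the separated molecules, by 6.2 kcal/mol.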